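What is the barrier of the step `COC[CH2:8][OH:4].C/[N:9]=[CH:5]/c1ccco1>>COC[CH:8]=[O:4].C[NH:9][CH2:5]c1ccco1`, and on which kind of energy and from which zero does its value depend?

C8 bears the hydroxyl group of O4 and H4, the hydrogen H8, a second hydrogen and a methoxymethyl group. C5 bears one hydrogen and the furan ring, and it is double-bonded to N9, which bears a methyl group. The step drawn here, read from left to right, is an uncatalysed transfer of two hydrogens from an alcohol to an imine. H8-C8 and O4-H4 break, H8-C5 and H4-N9 form, C8-O4 rises to a double bond and C5-N9 drops to a single bond.

The forecaster reasoned that both hydrogens would move at once in one cyclic motion. It expected the strong carbon-hydrogen bond at C8 to resist that motion. It thought the methoxymethyl group would make the departure of H8 harder. The forecaster expected the furan ring to make C5 a poorer acceptor of H8, since its conjugation would be lost. It reasoned that the methyl group on N9 would ease proton uptake only slightly. For the reaction energy, the forecaster expected the cost of turning the alcohol into the aldehyde to nearly cancel the gain from adding two hydrogens across the carbon-nitrogen double bond. The imine should lose its conjugation with the furan ring, and the aldehyde should gain only weak stabilization from the neighbouring ether oxygen, though this second premise is probably mistaken, since the inductive pull of that oxygen tends to destabilize the carbonyl group. The forecaster concluded that the step should end slightly uphill.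

For the answer, here the level is ωB97M-V/def2-TZVP//B3LYP-D3(BJ)/def2-SVP in the gas phase, energies are told in electronic energy and a barrier is measured from the separated molecules, save where something else is named. The calculation finds a 32.6 kcal/mol barrier at ωB97M-V/def2-TZVP//B3LYP-D3(BJ)/def2-SVP in the gas phase, in electronic energy, above the separated molecules. The blind forecast of 42.0 kcal/mol for the barrier in electronic energy above the separated molecules at ωB97M-V/def2-TZVP//B3LYP-D3(BJ)/def2-SVP in the gas phase proved 9.4 kcal/mol too high.

The first term to enter is zero-point energy, which gives a 30.6 kcal/mol barrier at ωB97M-V/def2-TZVP//B3LYP-D3(BJ)/def2-SVP in the gas phase, in electronic energy with zero-point energy, above the separated molecules. Enthalpy then gives a 30.2 kcal/mol barrier at ωB97M-V/def2-TZVP//B3LYP-D3(BJ)/def2-SVP in the gas phase, in enthalpy, above the separated molecules.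

The next quantity is the one that enters the rate of a step, the height of the transition state over the starting point with temperature taken into account. The harmonic treatment yields a 42.5 kcal/mol barrier at ωB97M-V/def2-TZVP//B3LYP-D3(BJ)/def2-SVP in the gas phase, in free energy (harmonic, 1 atm), above the separated molecules. The other standard state yields a 40.6 kcal/mol barrier at ωB97M-V/def2-TZVP//B3LYP-D3(BJ)/def2-SVP in the gas phase, in free energy (harmonic, 1 M), above the separated molecules. Grimme's treatment of the low modes brings a 43.9 kcal/mol barrier at ωB97M-V/def2-TZVP//B3LYP-D3(BJ)/def2-SVP in the gas phase, in free energy (low modes after Grimme, 1 atm), above the separated molecules. With both changes the count arrives at a 42.0 kcal/mol barrier at ωB97M-V/def2-TZVP//B3LYP-D3(BJ)/def2-SVP in the gas phase, in free energy (low modes after Grimme, 1 M), above the separated molecules.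

The second zero is the complex of the two partners, the minimum at the reactant end of the path. From this zero the same saddle point stands at a 41.7 kcal/mol barrier at ωB97M-V/def2-TZVP//B3LYP-D3(BJ)/def2-SVP in the gas phase, in electronic energy, above the complex of the two partners. The free-energy count from there brings a 38.5 kcal/mol barrier at ωB97M-V/def2-TZVP//B3LYP-D3(BJ)/def2-SVP in the gas phase, in free energy (low modes after Grimme, 1 M), above the complex of the two partners.

Where does the step lead? It has a 6.2 kcal/mol reaction energy at ωB97M-V/def2-TZVP//B3LYP-D3(BJ)/def2-SVP in the gas phase, in electronic energy, between the minima at the two ends of the path. It also has a 10.9 kcal/mol reaction energy at B3LYP-D3(BJ)/def2-SVP in the gas phase, in electronic energy, between the minima at the two ends of the path. The molecules show a 1.2 kcal/mol reaction energy at ωB97M-V/def2-TZVP//B3LYP-D3(BJ)/def2-SVP in the gas phase, in electronic energy, between the separate, relaxed molecules of the two sides. The blind forecast of 3.0 kcal/mol for the reaction energy in electronic energy between the separate, relaxed molecules of the two sides at ωB97M-V/def2-TZVP//B3LYP-D3(BJ)/def2-SVP in the gas phase proved 1.8 kcal/mol too high, which counts as a hit.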